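`C[C:5](=O)[O:1]/[CH:7]=[CH:9]\[CH:6]=[N:8]\Cc1ccccc1>>C[C:5](=O)[N:8](Cc1ccccc1)/[CH:6]=[CH:9]\[CH:7]=[O:1]`

`C[C:5](=O)[O:1]/[CH:7]=[CH:9]\[CH:6]=[N:8]\c1cc(F)cc(F)c1>>C[C:5](=O)[N:8](c1cc(F)cc(F)c1)/[CH:6]=[CH:9]\[CH:7]=[O:1]`

Each of the two reactions drawn here, read from left to right, is a 1,5-shift of an acyl group from oxygen to nitrogen.

Same in both, so I note it once: an acetyl group sits on O1, with C5 as its carbonyl carbon, and O1 opens a chain that runs through C7, C9 and C6 to N8. C7 and C9 share a carbon-carbon double bond, with O1 and C6 cis across it. C6 and N8 share an imine double bond. So each reactant is an enol ester at one end and an imine at the other.

What happens in both: the new bond N8-C5 forms and O1-C5 breaks, and the acetyl group passes from O1 to N8. In the same step, C6-C9 rises to a double bond, C7-O1 rises to a double bond, N8-C6 drops to a single bond and C9-C7 drops to a single bond.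

The one group that changes sits on N8, an atom that gains a bond in the reaction. In the benzyl member, N8 carries a methylene carbon, and that methylene carries a phenyl ring. In the 3,5-difluorophenyl member, the ring is bonded straight to N8, with fluorines at both positions meta to the ring carbon on N8.

The products: in each, N8 is an amide nitrogen bearing the acetyl group, the changed group and C6, and C7 and O1 end the chain as an aldehyde.

The numbers compared are barriers at B3LYP-D3(BJ)/def2-SVP in the gas phase; one set of geometries, from B3LYP-D3(BJ)/def2-SVP, serves both kinds of energy, and the harmonic frequencies come from there too; both members' barriers are counted from the reactant at its lowest located minimum; a gap is called only where it is larger than 1.0 kcal/mol; the zero-point-corrected energy is the electronic energy plus the zero-point energy of the harmonic vibrations.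

In electronic energy one finds a barrier of 11.0 kcal/mol for the benzyl member and of 13.7 kcal/mol for the 3,5-difluorophenyl member; between the two lies a gap of 2.7 kcal/mol, the benzyl member being the lower.

In the zero-point-corrected energy the calculation gives 11.1 kcal/mol for the benzyl member and 13.4 kcal/mol for the 3,5-difluorophenyl member: the benzyl member has the lower barrier, by 2.3 kcal/mol.

With the change of the kind of energy the benzyl member's barrier moves by +0.1 kcal/mol and the 3,5-difluorophenyl member's by -0.3 kcal/mol; the gap, the 3,5-difluorophenyl member's barrier less the benzyl member's, goes from +2.7 kcal/mol to +2.3 kcal/mol: a move of 0.4 kcal/mol.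

For the 171 pairs counted in this class, which 150 reactions make up, 0.2 kcal/mol is the median size of a barrier's move and 0.1 kcal/mol that of a gap's; eight of ten gaps move by 0.3 kcal/mol or less; among the 104 pairs with a called gap in electronic energy the order is the same in the zero-point-corrected energy for 100, the other way round for none and too close to call for 4; this pair is one of those counted.

With a further pair of the class in view, the gap in electronic energy stands for the gap in the zero-point-corrected energy, give or take 0.3 kcal/mol in eight cases of ten; a barrier by itself moves by 0.2 kcal/mol in the median, at least twice as far as a gap (0.1 kcal/mol); these numbers leave aside how near the harmonic treatment comes to the truth.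

This pair's own move of the gap, 0.4 kcal/mol, lies beyond the 0.3 kcal/mol that covers eight cases of ten; the order of the two holds, with the benzyl member the lower in electronic energy as in the zero-point-corrected energy.

How often such an estimate holds was counted on some computed cases of the class; for further cases it may hold less often.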